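Let us stand where the forecaster stood. It could see the structures, the bonds that change, the level and the medium, and it knew what it had to estimate. It could see no number of the calculation: no length, no bond order, no energy. We draw the same step on the board: `COC[C@H]1[C@H](C(=O)OC)[C@H:1]2[CH:3]=[N:5][C@@H:2]1[N:8]=[N:4]2>>COC[C@H]1[C@H](C(=O)OC)[CH:1]=[CH:3][N:5]=[CH:2]1.[N:4]#[N:8]`. The step drawn here, read from left to right, is a retro-Diels-Alder loss of dinitrogen from the bicyclic adduct of an azine and an alkene.

Let us read the drawing from left to right. The six-membered ring runs through C1, C3, N5, C2 and two further carbons, one carrying the ester group and the other the methoxymethyl group. The carbon with the ester group is joined to C1, and the carbon with the methoxymethyl group is joined to C2. C3 and N5 share a double bond. A bridge of two doubly bonded nitrogens links the two ring carbons, with N4 on C1 and N8 on C2. On the right-hand side the ring stands alone and the two bridge nitrogens have left as dinitrogen. C1-N4 and N8-C2 break. In the ring, C1-C3 rises to a double bond, N5-C3 drops to a single bond and C2-N5 rises to a double bond.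

The forecaster reasoned that the triple bond of dinitrogen and the conjugation gained in the ring should make the step strongly downhill. The forecaster concluded that the transition state should come early, with both bridge bonds stretched only in part. The forecaster judged that the lone pair on N5 should help C2 with the departing bridge, and it expected N8-C2 to be a little longer than C1-N4 at the transition state. The forecaster argued that the ring bonds should already be partly organised toward the conjugation of the product, and it expected a lower barrier than a saturated bicyclic relative would have.

Now we follow the path itself. The path runs in one stage. We start with the bridge bond on C1, where the calculation has C1-N4 at 1.51 Å at the reactant end of the path and C1-N4 at 1.87 Å at the transition state. The forecast of 2.05 Å for C1-N4 came out 0.18 Å too long. We move across the ring to the bridge bond on C2, and the optimised structure has N8-C2 at 1.51 Å at the reactant end of the path and N8-C2 at 1.78 Å at the transition state. The forecast of 2.10 Å for N8-C2 came out 0.32 Å too long. Setting the two side by side on the board, N8-C2 at the transition state, 1.78 Å, is shorter than C1-N4, 1.87 Å. The forecast that N8-C2 would be the longer of the two does not hold.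

We want the bonding at this point next, and a word on terms comes with it: bond orders are Wiberg bond orders in the IAO basis and charges are IAO charges, at B3LYP-D3(BJ)/def2-SVP. The bond order of C1-N4 at the transition state, 0.56, and that of N8-C2, 0.60, are about the same. Inside the ring the same structure carries C1-C3 with a bond order of 1.25 at the transition state, C2-N5 with a bond order of 1.26 and N5-C3 with a bond order of 1.58. The departing pair of nitrogens carries N4-N8 with a bond order of 2.33. How far have the two breaking bonds come? Counted bond by bond, C1-N4 has made 40% of its change in bond order, and N8-C2 has made 35% of its change in bond order. On average the two breaking bonds stand at 38% of their change in bond order. The blind forecast that the transition state would be early holds: the saddle point is early.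

That leaves the energies, and we fix what we are counting: unless something else is named, an energy here is an electronic energy at ωB97X-D/def2-TZVP on geometries from B3LYP-D3(BJ)/def2-SVP in the gas phase, and a barrier is counted from the reactant at its lowest located minimum. For the whole step we write down a reaction energy in electronic energy between the separate, relaxed molecules of the two sides at ωB97X-D/def2-TZVP//B3LYP-D3(BJ)/def2-SVP in the gas phase that comes to -34.7 kcal/mol. How high is the pass on the way there? On the board goes a barrier in electronic energy above the reactant at its lowest located minimum at ωB97X-D/def2-TZVP//B3LYP-D3(BJ)/def2-SVP in the gas phase that comes to 10.9 kcal/mol. The blind forecast of 21.0 kcal/mol for the barrier in electronic energy above the reactant at its lowest located minimum at ωB97X-D/def2-TZVP//B3LYP-D3(BJ)/def2-SVP in the gas phase came out 10.1 kcal/mol too high.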